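The groups on and next to the reacting atoms can be read straight off the drawing: `C/[N+:5]([O-:7])=[CH:9]/C#N.C[C:2]#[C:6]Br>>C[N:5]1[O:7][C:2](C)=[C:6](Br)[C@H:9]1C#N`. As drawn, from left to right, this step is a 1,3-dipolar cycloaddition of a nitrone to an alkyne.

Take the nitrone `C/[N+:5]([O-:7])=[CH:9]/C#N` from one end to the other. N5 carries a methyl group and the formal positive charge. O7, bonded to N5, carries the formal negative charge. C9, double-bonded to N5, bears one hydrogen and a cyano group, so the carbon end of this molecule has a triple bond of its own right beside it, and that cyano group takes no part in the bond changes.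

In the alkyne `C[C:2]#[C:6]Br`, the two carbons of the triple bond bear different groups: C2 has a methyl group and C6 has a bromine atom. Neither carbon has a hydrogen on it.

The labels show how the two molecules join. The carbon end of the nitrone meets the bromine-bearing carbon, and the oxygen end meets the methyl-bearing carbon. Two bonds form, C9-C6 and O7-C2. C9-N5 drops to a single bond, and C6-C2 drops to a double bond.

The product `C[C:2]1=[C:6](Br)[C@@H:9](C#N)[N:5](C)[O:7]1` has a new five-membered ring made up of N5, O7, C2, C6 and C9. N5 is neutral and keeps its methyl group, and O7 is neutral with two single bonds. Bromine on C6 and methyl on C2 now sit on the ring double bond. C9 bears hydrogen, the cyano group, N5 and C6, and it is drawn as a defined stereocentre.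

On geometries from B3LYP-D3(BJ)/def2-SVP throughout: electronic energies in the gas phase, with barriers from the separated molecules. This step's barrier is 10.1 kcal/mol at B3LYP-D3(BJ)/def2-SVP and 13.8 kcal/mol at B3LYP-D3(BJ)/def2-TZVP: it moves by +3.7 kcal/mol. Of its class 194 steps are computed alike: for them that move has a median of +4.6 kcal/mol, and eight of ten lie between +3.8 kcal/mol and +5.4 kcal/mol: this step lies under the lower end of that span. The barrier at B3LYP-D3(BJ)/def2-SVP with the class's median added came within 0.8 kcal/mol of the barrier at B3LYP-D3(BJ)/def2-TZVP in eight of ten or more of these steps: allow for as much on a next step of the class. For this step the sum is 14.7 kcal/mol and the barrier at B3LYP-D3(BJ)/def2-TZVP 13.8 kcal/mol: 0.9 kcal/mol apart, outside the allowance.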